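Let us begin with the ring of reacting atoms at the saddle point, and for that we put the reaction on the board: `c1ccc(-[c:4]2[cH:2][cH:9]o[cH:5]2)cc1.FC[CH:3]=[O:1]>>FC[C@H:3]1[C@@H:9]2O[C@@H:5]([C:4](c3ccccc3)=[CH:2]2)[O:1]1`. At the saddle point the reacting atoms form a ring of six: C9, C2, C4, C5, O1 and C3, and this saddle point is endo.

We walk round that ring on the drawing. C9 and C5 are the two carbons bonded to the oxygen of the five-membered ring on the left. C4 carries the phenyl group, and C2 stands between C4 and C9. C3 and O1 are the carbon and oxygen of the aldehyde, and C3 carries the fluoromethyl group.

Now we read off what the drawing demands. Two bonds form: C9-C3 and C5-O1. C3-O1 drops to a single bond. C9-C2 and C4-C5 drop to single bonds, and C2-C4 rises to a double bond. The oxygen of the five-membered ring keeps its bonds to C9 and C5 and bridges them in the product.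

The step drawn here, read from left to right, is a hetero-Diels-Alder reaction of a diene with a heterodienophile.

What stands open for us? How high is this saddle point above the separated molecules? How far does that number differ from level to level? And what happens to the reaction energy?

The saddle point and the minima on both sides are optimised at B3LYP-D3(BJ)/def2-SVP, and each other level we discuss is a single point on those geometries. Here the level is B3LYP-D3(BJ)/def2-SVP in the gas phase, energies are told in electronic energy and a barrier is measured from the separated molecules, save where something else is named.

We take the shifts before any barrier, one functional after another and, within each, one basis set after another. For the first single point, going from B3LYP-D3(BJ)/def2-SVP to B3LYP-D3(BJ)/def2-TZVP//B3LYP-D3(BJ)/def2-SVP, in electronic energy in the gas phase, raises the barrier, counted from the separated molecules, by 4.0 kcal/mol. Next we change functional and basis set at once, and going from B3LYP-D3(BJ)/def2-SVP to ωB97X-D/6-311+G(d,p)//B3LYP-D3(BJ)/def2-SVP, in electronic energy in the gas phase, raises the barrier, counted from the separated molecules, by 3.1 kcal/mol. With the basis set swapped once more, going from B3LYP-D3(BJ)/def2-SVP to ωB97X-D/def2-TZVP//B3LYP-D3(BJ)/def2-SVP, in electronic energy in the gas phase, raises the barrier, counted from the separated molecules, by 4.8 kcal/mol.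

Now the barriers themselves, beginning with the level of the geometry. For this saddle point the calculation gives a 17.4 kcal/mol barrier in electronic energy above the separated molecules at B3LYP-D3(BJ)/def2-SVP in the gas phase. The next entry on our board is a 21.4 kcal/mol barrier in electronic energy above the separated molecules at B3LYP-D3(BJ)/def2-TZVP//B3LYP-D3(BJ)/def2-SVP in the gas phase. Beside it we write a 20.5 kcal/mol barrier in electronic energy above the separated molecules at ωB97X-D/6-311+G(d,p)//B3LYP-D3(BJ)/def2-SVP in the gas phase. The fourth entry is a 22.2 kcal/mol barrier in electronic energy above the separated molecules at ωB97X-D/def2-TZVP//B3LYP-D3(BJ)/def2-SVP in the gas phase.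

Now we turn to the two ends of the path, the product against the starting molecules. In the same order of levels, our list opens with a reaction energy that comes to 0.4 kcal/mol in electronic energy between the separate, relaxed molecules of the two sides at B3LYP-D3(BJ)/def2-SVP in the gas phase. Under it we note a reaction energy that comes to 5.1 kcal/mol in electronic energy between the separate, relaxed molecules of the two sides at B3LYP-D3(BJ)/def2-TZVP//B3LYP-D3(BJ)/def2-SVP in the gas phase. The third entry is a reaction energy that comes to -1.0 kcal/mol in electronic energy between the separate, relaxed molecules of the two sides at ωB97X-D/6-311+G(d,p)//B3LYP-D3(BJ)/def2-SVP in the gas phase. The list closes with a reaction energy that comes to 0.5 kcal/mol in electronic energy between the separate, relaxed molecules of the two sides at ωB97X-D/def2-TZVP//B3LYP-D3(BJ)/def2-SVP in the gas phase. Outside that comparison, ωB97M-V/def2-TZVP, which benchmarks usually find more accurate, gives this step a reaction energy of -2.9 kcal/mol on the same geometries. In electronic energy the step is therefore downhill, not uphill.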